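Before any energy, what can be read off the drawing? Take the reaction of the dimethoxymethyl member: `COC[N:9]=[N+:4]=[N-:1].COC(OC)[C:8]#[CH:5]>>COC[n:9]1[n:4][n:1][c:8](C(OC)OC)[cH:5]1`. The azide `COC[N:9]=[N+:4]=[N-:1]` is the same in all five members. Its N9 carries the methoxymethyl group, N4 stands in the middle of the chain, and N1 is the terminal nitrogen. The alkyne offers two carbons: C5 carries a hydrogen, and C8 carries the group that varies. Two bonds form, N9-C5 and N1-C8. The product `COC[n:9]1[cH:5][c:8](C(OC)OC)[n:1][n:4]1` has a five-membered ring of three nitrogens and two carbons, with the methoxymethyl group on N9 and the varied group on C8.

What differs, and where does it stand? The difference sits on C8 alone, directly on an atom that takes up a new bond. Two members attach a saturated carbon that bears two oxygens: the dimethoxymethyl member, with the alkyne `C#CC(OC)OC`, and the 1,3-dioxolan-2-yl member, with the alkyne `C#CC1OCCO1`. In the open group each oxygen ends in its own methyl group. In the 1,3-dioxolan-2-yl group a two-carbon bridge ties the oxygens into a five-membered ring. The other three members attach a ring directly, through a ring carbon. In the oxazol-2-yl member, `C#Cc1ncco1`, that carbon stands between the ring oxygen and the ring nitrogen. In the 2-fluorophenyl member, `C#Cc1ccccc1F`, fluorine stands on the ring carbon beside the point of attachment. In the 3-fluorophenyl member, `C#Cc1cccc(F)c1`, one ring carbon lies between the fluorine and that point.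

A drawing gives no height for a barrier, so what might one infer from these structures alone? The forecaster reasoned that a group able to lower the empty orbital of the alkyne would bring the barrier down. It thought that aryl and heteroaryl rings would do this well, and it thought that the saturated groups would not. The forecaster also expected that those saturated groups would get in the way of N1 as it approached C8. It expected that the oxazol-2-yl ring would give the lowest barrier of the five. The 3-fluorophenyl member should come next, the forecaster argued, with its ring free to withdraw charge at no cost in geometry. The 2-fluorophenyl member was thought to come slightly above it, since a fluorine beside the alkyne might twist the ring and hamper N1. The forecaster expected that the two saturated groups would sit highest. It reasoned that the tied-back ring of the 1,3-dioxolan-2-yl group would present less in the way of N1 than two free methoxy arms, and it expected that the dimethoxymethyl member would have the highest barrier of the set.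

What has to be known now is the height of each barrier, and that needs a convention: the level is ωB97M-V/def2-TZVP//B3LYP-D3(BJ)/def2-SVP in the gas phase, the energies are given in electronic energy and a barrier is counted from the complex of the two partners, unless something else is named. The blind forecast that the barriers would rise in the order the oxazol-2-yl member, the 3-fluorophenyl member, the 2-fluorophenyl member, the 1,3-dioxolan-2-yl member and the dimethoxymethyl member does not hold: in rising order of the barrier in electronic energy above the complex of the two partners at ωB97M-V/def2-TZVP//B3LYP-D3(BJ)/def2-SVP in the gas phase: the dimethoxymethyl member, 21.9 kcal/mol, and the 1,3-dioxolan-2-yl member, 22.1 kcal/mol, and the oxazol-2-yl member, 22.4 kcal/mol, about the same; the 2-fluorophenyl member, 23.9 kcal/mol, and the 3-fluorophenyl member, 24.4 kcal/mol, about the same. Across the five members the calculation finds a range of 2.5 kcal/mol between the lowest and the highest value of the barrier in electronic energy above the complex of the two partners at ωB97M-V/def2-TZVP//B3LYP-D3(BJ)/def2-SVP in the gas phase in the series.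

What does the saddle point itself look like? One definition comes in here: bond orders are Wiberg bond orders in the IAO basis and charges are IAO charges, at B3LYP-D3(BJ)/def2-SVP. The transition state is early in all five members.

How far apart do the reacting atoms stand there? Take the two members with a saturated carbon on C8: N9-C5 at the transition state of the dimethoxymethyl member, 2.17 Å, and N1-C8, 2.19 Å, are about the same, and N9-C5 at the transition state of the 1,3-dioxolan-2-yl member, 2.18 Å, and N1-C8, 2.19 Å, are about the same. N9-C5 and N1-C8 are about equally far along at the transition state of the dimethoxymethyl member, and at the transition state of the 1,3-dioxolan-2-yl member, N9-C5 and N1-C8 are about equally far along. The three ring members need their own look. In the optimised structures, N9-C5 at the transition state of the oxazol-2-yl member, 2.12 Å, is shorter than N1-C8, 2.30 Å. N9-C5 at the transition state of the 3-fluorophenyl member, 2.14 Å, is shorter than N1-C8, 2.27 Å. On the remaining ring, N1-C8 at the transition state of the 2-fluorophenyl member, 2.31 Å, is longer than N9-C5, 2.07 Å.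

Does the N1-C8 distance at the transition state go along with the barrier?

Among the five members, in every pair that differs in both, the lower barrier in electronic energy above the complex of the two partners at ωB97M-V/def2-TZVP//B3LYP-D3(BJ)/def2-SVP in the gas phase goes with the shorter N1-C8 distance at the transition state; in two further pairs the barrier differs though that distance does not.

And the N9-C5 distance at the transition state, does it go along with the barrier?

Among the five members, in every pair that differs in both, the lower barrier in electronic energy above the complex of the two partners at ωB97M-V/def2-TZVP//B3LYP-D3(BJ)/def2-SVP in the gas phase goes with the longer N9-C5 distance at the transition state; in two further pairs the barrier differs though that distance does not.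

The charge on C8 at the transition state comes next. The two members with a saturated carbon on that atom have -0.06 e on C8 at the transition state of the dimethoxymethyl member and -0.09 e on C8 at the transition state of the 1,3-dioxolan-2-yl member. The three ring members have -0.08 e on C8 at the transition state of the oxazol-2-yl member, -0.05 e on C8 at the transition state of the 2-fluorophenyl member and -0.05 e on C8 at the transition state of the 3-fluorophenyl member.

One question remains, on the two minima at the ends of the path: what separates them in energy? The computed values stand in rising order of the reaction energy in electronic energy between the minima at the two ends of the path at ωB97M-V/def2-TZVP//B3LYP-D3(BJ)/def2-SVP in the gas phase: the oxazol-2-yl member, -72.3 kcal/mol; the 1,3-dioxolan-2-yl member, -71.2 kcal/mol, and the 2-fluorophenyl member, -71.0 kcal/mol, about the same; the dimethoxymethyl member, -69.8 kcal/mol, and the 3-fluorophenyl member, -69.0 kcal/mol, about the same.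

Does the reaction energy go along with the barrier here?

Among the five members, in three of the four pairs that differ in both, the lower barrier in electronic energy above the complex of the two partners at ωB97M-V/def2-TZVP//B3LYP-D3(BJ)/def2-SVP in the gas phase goes with the lower reaction energy between the minima at the two ends of the path, in the other one with the higher; in two further pairs the barrier differs though the reaction energy does not.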